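Exam question: for the step `CC[N+:8](=[CH2:2])[O-:9].C/[CH:6]=[CH:4]/[N+](=O)[O-]>>CC[N:8]1[CH2:2][C@@H:6](C)[C@H:4]([N+](=O)[O-])[O:9]1`, where does the transition state lie, how high is the barrier, and do the two new bonds change together or one after the other?

The bonds change in a ring of five reacting atoms: C2, N8 and O9 of the nitrone `CC[N+:8](=[CH2:2])[O-:9]`, and C6 and C4 of the alkene `C/[CH:6]=[CH:4]/[N+](=O)[O-]`. The step drawn here, read from left to right, is a 1,3-dipolar cycloaddition of a nitrone to an alkene. In the nitrone, N8 carries the ethyl group and a formal positive charge; it is double-bonded to the methylene carbon C2 and single-bonded to O9, which carries a formal negative charge. In the alkene, C6 bears the methyl group, C4 bears the nitro group, and a double bond joins C6 to C4.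

Two bonds form, C2-C6 and O9-C4. C2-N8 drops to a single bond, C6-C4 drops to a single bond, and N8-O9 is drawn single on both sides. The result is `CC[N:8]1[CH2:2][C@@H:6](C)[C@H:4]([N+](=O)[O-])[O:9]1`, whose ring runs from N8 through C2, C6, C4 and O9 back to N8, with the methyl group on C6, the nitro group on C4 and the ethyl group on N8. The transition state is exo, with the nitro group as the reference group. The path has a single stage.

Throughout, unless something else is named, barriers are counted from the complex of the two partners and given in electronic energy, in the gas phase, at B3LYP-D3(BJ)/def2-SVP. In what follows, by bond order is meant the Wiberg bond order in the IAO basis.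

The atoms to watch on the path are C2 and C6, and O9 and C4. 26% into the stretch of the path in which the bonds change, the electronic energy at B3LYP-D3(BJ)/def2-SVP in the gas phase stands at 9.5 kcal/mol above the complex of the two partners; C2-C6 is 2.22 Å long (bond order 0.28), O9-C4 is 2.33 Å long (0.17).

Where does the transition state lie? 40% of the stretch of the path in which the bonds change lies before the transition state. How high does it stand? The calculation gives a barrier that comes to 11.5 kcal/mol above the complex of the two partners, in electronic energy at B3LYP-D3(BJ)/def2-SVP in the gas phase. Beside it stands a barrier that comes to 15.4 kcal/mol above the complex of the two partners, in electronic energy at ωB97M-V/def2-TZVP//B3LYP-D3(BJ)/def2-SVP in the gas phase. How far have the two forming bonds come there? The two forming bonds have made 38% of their change in bond order at the transition state, on average: by that measure (under 40% early, over 60% late) it is early; where it lies on the way, in per cent of the stretch, is another measure.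

Do C2-C6 and O9-C4 change together or one after the other? Along the path O9-C4 lags behind C2-C6. In numbers, C2-C6 has made half of its change by 40% of the stretch of the path in which the bonds change, and O9-C4 has made half of its change by 65% of that stretch.

Look again at C2-C6 and O9-C4. 76% into the stretch of the path in which the bonds change, the electronic energy at B3LYP-D3(BJ)/def2-SVP in the gas phase stands at 0.6 kcal/mol below the complex of the two partners; C2-C6 is 1.60 Å long (bond order 0.90), O9-C4 is 1.83 Å long (0.68). The path goes on beyond the point at 76% of that stretch: the energy there is still 20.8 kcal/mol above the minimum at the product end of the path. The step has a reaction energy that comes to -21.4 kcal/mol between the minima at the two ends of the path, in electronic energy at B3LYP-D3(BJ)/def2-SVP in the gas phase.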